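`CCOC(=O)[N-:9]/[N+:8](C)=[N:4]/C.FC(F)(F)[C:1]#[CH:6]>>CCOC(=O)[N:9]1[N:8](C)[N:4](C)[CH:6]=[C:1]1C(F)(F)F`

`CCOC(=O)[N-:9]/[N+:8](C)=[N:4]/C.C[C:1]#[CH:6]>>CCOC(=O)[N:9]1[N:8](C)[N:4](C)[CH:6]=[C:1]1C`

Read from left to right, both reactions drawn here are of one class: each is a 1,3-dipolar cycloaddition of an azimine to an alkyne.

The single change between the two structures is the group on C1: a trifluoromethyl group in the trifluoromethyl member, a methyl group in the methyl member. The azimine is the same molecule in both reactions. It is a chain of three nitrogens, N9, N8 and N4. N9 carries the formal negative charge and an ethoxycarbonyl group, N8 carries the formal positive charge and a methyl group, and N4 carries a methyl group and is joined to N8 by a double bond. The alkyne is terminal, with a triple bond between C1 and C6; C6 bears a hydrogen, and C1 bears the varied group. In both members two bonds form, N4-C6 and N9-C1. N4-N8 drops to a single bond and C6-C1 drops to a double bond. No bond is drawn as breaking. The varied group sits directly on a reacting atom: C1 gains the new bond to N9. Each product is a neutral ring of five atoms, three nitrogens in a row and two carbons, with a carbon-carbon double bond. The ethoxycarbonyl group and both methyl groups of the azimine stay on their nitrogens, and the varied group stays on its ring carbon.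

The barriers are given in electronic energy, in the gas phase; no lower barrier is named where the two lie within 1.0 kcal/mol; both members' barriers are counted from the separated molecules; one set of geometries, from B3LYP-D3(BJ)/def2-SVP, serves both levels.

The barriers at B3LYP-D3(BJ)/def2-SVP are 2.0 kcal/mol for the trifluoromethyl member and 6.0 kcal/mol for the methyl member: the trifluoromethyl member has the lower barrier, by 4.0 kcal/mol.

At ωB97M-V/def2-TZVP, the trifluoromethyl member has a barrier of 7.7 kcal/mol and the methyl member one of 12.1 kcal/mol; the trifluoromethyl member's is the lower by 4.4 kcal/mol.

Going from B3LYP-D3(BJ)/def2-SVP to ωB97M-V/def2-TZVP, the barrier of the trifluoromethyl member moves by +5.7 kcal/mol, that of the methyl member by +6.1 kcal/mol; the gap, the methyl member's barrier less the trifluoromethyl member's, goes from +4.0 kcal/mol to +4.4 kcal/mol: a move of 0.4 kcal/mol.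

Among 354 counted pairs that 297 reactions of the class form, the sizes of the moves have these medians: 6.0 kcal/mol for a barrier, 0.5 kcal/mol for a gap; for eight of ten gaps the move is 1.6 kcal/mol or less; of the 213 pairs with a called gap at B3LYP-D3(BJ)/def2-SVP the order is the same at ωB97M-V/def2-TZVP for 187, the other way round for 1 and too close to call for 25; this pair is one of those counted.

For a further pair of this class, the gap at B3LYP-D3(BJ)/def2-SVP stands for the gap at ωB97M-V/def2-TZVP, give or take 1.6 kcal/mol in eight cases of ten; a barrier by itself moves by 6.0 kcal/mol in the median, at least twice as far as a gap (0.5 kcal/mol); none of these numbers says how accurate either level is.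

With 0.4 kcal/mol, the move of this pair's gap lies within the allowance of 1.6 kcal/mol; the pair's order holds: the trifluoromethyl member has the lower barrier at B3LYP-D3(BJ)/def2-SVP and at ωB97M-V/def2-TZVP.

How often such an estimate holds was counted on some computed cases of the class; for further cases it may hold less often.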